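In `CS(=O)(=O)[C:2]([CH:5]=[CH2:3])=[CH2:6].C1CC([CH:4]=[O:9])C1>>CS(=O)(=O)[C:2]1=[CH:5][CH2:3][O:9][C@H:4](C2CCC2)[CH2:6]1`, a methanesulfonyl group sits on C2 of the diene, and a cyclobutyl group sits on the carbonyl carbon C4 of the aldehyde. C6 and C3 are the methylene ends of the diene, and C6 is bonded directly to C2. C4 and O9 are the two atoms of the carbonyl group. C6-C4 and C3-O9 are the two bonds that form, closing a ring of six atoms that contains O9. As drawn, C2-C5 rises to a double bond, while C6-C2, C5-C3 and C4-O9 each drop to a single bond. The step drawn here, read from left to right, is a hetero-Diels-Alder reaction of a diene with a heterodienophile.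

The forecaster reasoned that the methanesulfonyl group would pull electron density out of the diene. A carbonyl group should pair best with an electron-rich diene, so the forecaster judged this pairing mismatched. The barrier should then exceed that of an ordinary all-carbon cycloaddition of comparable size. The forecaster argued that nothing present would activate the carbonyl. For the reaction energy, the forecaster reasoned that three pi bonds would be traded for two sigma bonds and a new conjugated alkene. The strong carbon-oxygen pi bond should make the net gain smaller than in an all-carbon cycloaddition, but the step should still run clearly downhill.

How high is the climb to the saddle point? What follows is electronic energy at ωB97M-V/def2-TZVP on geometries from B3LYP-D3(BJ)/def2-SVP in the gas phase, with each barrier counted from the separated molecules, wherever nothing else is named. The calculation places the saddle point at a barrier of 22.5 kcal/mol above the separated molecules, in electronic energy at ωB97M-V/def2-TZVP//B3LYP-D3(BJ)/def2-SVP in the gas phase. The blind forecast of 28.0 kcal/mol for the barrier in electronic energy above the separated molecules at ωB97M-V/def2-TZVP//B3LYP-D3(BJ)/def2-SVP in the gas phase came out 5.5 kcal/mol too high.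

The geometries now stay fixed while the level of theory changes. On the geometries optimised at B3LYP-D3(BJ)/def2-SVP, the saddle point's and those of the minima on both sides, the barrier in electronic energy above the separated molecules in the gas phase comes to 15.0 kcal/mol at B3LYP-D3(BJ)/def2-SVP, 16.0 kcal/mol at B3LYP-D3(BJ)/6-31G(d), 17.7 kcal/mol at PBE0-D3(BJ)/def2-TZVP, 19.1 kcal/mol at ωB97X-D/def2-SVP and 22.5 kcal/mol at ωB97M-V/def2-TZVP. Each shift below is reckoned from the level of the geometries themselves. Going from B3LYP-D3(BJ)/def2-SVP to B3LYP-D3(BJ)/6-31G(d)//B3LYP-D3(BJ)/def2-SVP, in electronic energy in the gas phase, moves the barrier, counted from the separated molecules, by 1.0 kcal/mol: the two values count as about the same. Going from B3LYP-D3(BJ)/def2-SVP to PBE0-D3(BJ)/def2-TZVP//B3LYP-D3(BJ)/def2-SVP, in electronic energy in the gas phase, raises the barrier, counted from the separated molecules, by 2.7 kcal/mol. Going from B3LYP-D3(BJ)/def2-SVP to ωB97X-D/def2-SVP//B3LYP-D3(BJ)/def2-SVP, in electronic energy in the gas phase, raises the barrier, counted from the separated molecules, by 4.1 kcal/mol.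

Four further shifts of the barrier remain. The barrier, counted from the separated molecules, rises by 1.2 kcal/mol on the way from the gas phase into a conductor-like polarizable continuum model of toluene, at B3LYP-D3(BJ)/def2-SVP, in electronic energy. The barrier, counted from the separated molecules, rises by 1.3 kcal/mol on the way from the gas phase into the SMD (solvation model based on density) continuum model of toluene, at B3LYP-D3(BJ)/def2-SVP, in electronic energy. Two more complete the set. The barrier, counted from the separated molecules, rises by 2.2 kcal/mol on the way from the gas phase into a conductor-like polarizable continuum model of acetonitrile, at B3LYP-D3(BJ)/def2-SVP, in electronic energy. The barrier, counted from the separated molecules, rises by 1.7 kcal/mol on the way from the gas phase into the SMD (solvation model based on density) continuum model of acetonitrile, at B3LYP-D3(BJ)/def2-SVP, in electronic energy.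

Where does the step lead? The path closes with a reaction energy of -24.7 kcal/mol between the minima at the two ends of the path, in electronic energy at ωB97M-V/def2-TZVP//B3LYP-D3(BJ)/def2-SVP in the gas phase. The geometry's own level gives a reaction energy of -19.7 kcal/mol between the minima at the two ends of the path, in electronic energy at B3LYP-D3(BJ)/def2-SVP in the gas phase. The two sides, taken apart and relaxed, show a reaction energy of -32.5 kcal/mol between the separate, relaxed molecules of the two sides, in electronic energy at ωB97M-V/def2-TZVP//B3LYP-D3(BJ)/def2-SVP in the gas phase. The blind forecast of -22.0 kcal/mol for the reaction energy in electronic energy between the separate, relaxed molecules of the two sides at ωB97M-V/def2-TZVP//B3LYP-D3(BJ)/def2-SVP in the gas phase came out 10.5 kcal/mol too high.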